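Look at the two molecules as drawn before you think about any energy. In `c1ccc([N+:1](=[CH2:8])[O-:4])cc1` the nitrogen N1 carries a phenyl ring, a formal positive charge, the oxygen O4 with its formal negative charge, and the methylene end C8. In `N#CC[CH:6]=[CH2:2]` the alkene runs from the unsubstituted end C2 to C6, and C6 bears a methylene group that carries the cyano group. What must happen to reach `N#CC[C@H:6]1[CH2:8][N:1](c2ccccc2)[O:4][CH2:2]1`? C8-C6 forms and O4-C2 forms, while C8-N1 drops to a single bond and C6-C2 drops to a single bond. The product holds a new five-membered ring.

How high would you put the barrier from the structures alone? The forecaster reasoned that the cyano group, insulated by one methylene, would do next to nothing to the alkene. It thought that the phenyl group would spread out part of the nitrone's charge and damp its reactivity slightly. Both partners were thought to be essentially unactivated, so the forecaster expected a barrier typical of a thermal addition of this kind to a simple terminal alkene. For the reaction energy the forecaster argued that trading two pi bonds for two sigma bonds in an easy ring should release a great deal of energy.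

Now a convention: unless something else is named, an energy here is an electronic energy at ωB97M-V/def2-TZVP on geometries from B3LYP-D3(BJ)/def2-SVP in the gas phase, and a barrier is counted from the separated molecules. For the exo saddle point the calculation gives a barrier of 9.3 kcal/mol in electronic energy above the separated molecules at ωB97M-V/def2-TZVP//B3LYP-D3(BJ)/def2-SVP in the gas phase. The blind forecast of 16.0 kcal/mol for the barrier in electronic energy above the separated molecules at ωB97M-V/def2-TZVP//B3LYP-D3(BJ)/def2-SVP in the gas phase came out 6.7 kcal/mol too high. On the energy of the whole step: the blind forecast of -30.0 kcal/mol for the reaction energy in electronic energy between the separate, relaxed molecules of the two sides at ωB97M-V/def2-TZVP//B3LYP-D3(BJ)/def2-SVP in the gas phase came out 9.5 kcal/mol too high.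

From where else can you count? The two partners form a complex, and from that zero you get a barrier of 18.2 kcal/mol in electronic energy above the complex of the two partners at ωB97M-V/def2-TZVP//B3LYP-D3(BJ)/def2-SVP in the gas phase.

What do other levels make of the same geometries? Side by side, on the geometries optimised at B3LYP-D3(BJ)/def2-SVP, the saddle point's and those of the minima on both sides, the barrier in electronic energy above the separated molecules in the gas phase comes to 3.7 kcal/mol at B3LYP-D3(BJ)/def2-SVP, 8.1 kcal/mol at M06-2X/6-311+G(d,p), 6.1 kcal/mol at PBE0-D3(BJ)/def2-TZVP, 10.8 kcal/mol at ωB97X-D/def2-TZVP and 9.3 kcal/mol at ωB97M-V/def2-TZVP.

Last, the medium. For the nonpolar case, going from the gas phase to the SMD (solvation model based on density) continuum model of toluene at B3LYP-D3(BJ)/def2-SVP, in electronic energy, raises the barrier, counted from the separated molecules, by 1.3 kcal/mol. For the polar one, going from the gas phase to the SMD (solvation model based on density) continuum model of acetonitrile at B3LYP-D3(BJ)/def2-SVP, in electronic energy, raises the barrier, counted from the separated molecules, by 2.2 kcal/mol.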